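Look at the drawing before you look at any energy. Here is the step: `CC1(c2c(F)c(F)c(F)c(F)c2F)C[C:8](=[O+:5][O-:3])C1>>C[C@]1(c2c(F)c(F)c(F)c(F)c2F)C[C@@:8]2(C1)[O:5][O:3]2`. On the left, C8 carries O5 by a double bond, and O5 carries O3. O5 bears the formal positive charge and O3 the formal negative one. Two methylene groups sit next to C8, one on each side. The carbon ring has four atoms, and its remaining carbon bears a methyl group and a pentafluorophenyl group.

What has to change? The C8-O3 bond forms, and C8-O5 drops to a single bond. O5 stays bonded to O3, so C8, O5 and O3 end up in one ring. The step drawn here, read from left to right, is a closure of a carbonyl oxide to a dioxirane.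

Now your questions. How high is the barrier of this saddle point? What becomes of that number when you change the kind of energy, and what when you change the level?

One convention first: unless the sentence names something else, read every energy as electronic energy at ωB97M-V/def2-TZVP on geometries from B3LYP-D3(BJ)/def2-SVP in the gas phase and every barrier as measured from the reactant at its lowest located minimum. On that footing the calculation finds a barrier of 16.4 kcal/mol at ωB97M-V/def2-TZVP//B3LYP-D3(BJ)/def2-SVP in the gas phase, in electronic energy, above the reactant at its lowest located minimum.

What is the next kind of energy? Take in the zero-point energy and you have a barrier of 15.4 kcal/mol at ωB97M-V/def2-TZVP//B3LYP-D3(BJ)/def2-SVP in the gas phase, in electronic energy with zero-point energy, above the reactant at its lowest located minimum. With enthalpy, the climb comes out as a barrier of 15.2 kcal/mol at ωB97M-V/def2-TZVP//B3LYP-D3(BJ)/def2-SVP in the gas phase, in enthalpy, above the reactant at its lowest located minimum. Go on to free energy, and you arrive at a barrier of 15.8 kcal/mol at ωB97M-V/def2-TZVP//B3LYP-D3(BJ)/def2-SVP in the gas phase, in free energy (harmonic, 1 atm), above the reactant at its lowest located minimum.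

And the soft vibrations? The treatment of low modes after Grimme gives each vibration an entropy between that of a harmonic oscillator and that of a free rotor, the softer the vibration the closer to the rotor, while zero-point energy and enthalpy stay harmonic. That treatment yields a barrier of 15.7 kcal/mol at ωB97M-V/def2-TZVP//B3LYP-D3(BJ)/def2-SVP in the gas phase, in free energy (low modes after Grimme, 1 atm), above the reactant at its lowest located minimum.

What about the standard state? For the harmonic treatment you now read a barrier of 15.8 kcal/mol at ωB97M-V/def2-TZVP//B3LYP-D3(BJ)/def2-SVP in the gas phase, in free energy (harmonic, 1 M), above the reactant at its lowest located minimum. For the treatment after Grimme you read a barrier of 15.7 kcal/mol at ωB97M-V/def2-TZVP//B3LYP-D3(BJ)/def2-SVP in the gas phase, in free energy (low modes after Grimme, 1 M), above the reactant at its lowest located minimum.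

Now keep the geometries and change the level. What do you get? The barrier in electronic energy above the reactant at its lowest located minimum in the gas phase, always with the saddle point and the minima on both sides as optimised at B3LYP-D3(BJ)/def2-SVP, comes to 19.2 kcal/mol at B3LYP-D3(BJ)/def2-SVP, 18.9 kcal/mol at M06-2X/6-31G(d), 19.1 kcal/mol at PBE0-D3(BJ)/def2-TZVP, 18.8 kcal/mol at ωB97X-D/6-311+G(d,p) and 16.4 kcal/mol at ωB97M-V/def2-TZVP. Set each level against the one that made the geometries. Going from B3LYP-D3(BJ)/def2-SVP to M06-2X/6-31G(d)//B3LYP-D3(BJ)/def2-SVP, in electronic energy in the gas phase, moves the barrier, counted from the reactant at its lowest located minimum, by 0.3 kcal/mol: the two values count as about the same. Going from B3LYP-D3(BJ)/def2-SVP to PBE0-D3(BJ)/def2-TZVP//B3LYP-D3(BJ)/def2-SVP, in electronic energy in the gas phase, moves the barrier, counted from the reactant at its lowest located minimum, by 0.1 kcal/mol: the two values count as about the same. Going from B3LYP-D3(BJ)/def2-SVP to ωB97X-D/6-311+G(d,p)//B3LYP-D3(BJ)/def2-SVP, in electronic energy in the gas phase, moves the barrier, counted from the reactant at its lowest located minimum, by 0.4 kcal/mol: the two values count as about the same.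

Where does the step lead? The step shows a -22.6 kcal/mol reaction energy at B3LYP-D3(BJ)/def2-SVP in the gas phase, in electronic energy, between the minima at the two ends of the path. It also shows a -26.8 kcal/mol reaction energy at ωB97M-V/def2-TZVP//B3LYP-D3(BJ)/def2-SVP in the gas phase, in electronic energy, between the minima at the two ends of the path.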